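What is the barrier of the step `N#CC[C:7]#[CH:5].C[S:4][OH:1]>>C[S@@:4]([C:7](CC#N)=[CH2:5])=[O:1]`, and what number does it become in each kind of energy that the calculation offers?

Two bonds have to be made, C5-H1 and C7-S4, and one has to be broken, O1-H1. H1 sits on O1 in the reactant and on C5 in the product. C5 is the terminal carbon of the alkyne. S4 carries a methyl group and O1 on the left; on the right it is also bonded to C7, the inner alkyne carbon, which bears the cyanomethyl group. C5 and C7 are joined by a triple bond on the left and by a double bond on the right, and O1-S4 goes from a single to a double bond. In the product, S4 is a stereocentre as drawn, with the methyl group, O1 and C7 around it. As drawn, from left to right, this step is a syn addition of a sulfenic acid to an alkyne over five centres, giving the vinyl sulfoxide.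

Two questions stay open. How high does the saddle point of this step stand above the separated molecules? And how does that height move as the count goes from the bare electronic energy through zero-point energy and enthalpy to free energy, with its treatment of low modes and its standard state?

Throughout, energies are given in electronic energy at ωB97M-V/def2-TZVP//B3LYP-D3(BJ)/def2-SVP in the gas phase and a barrier is counted from the separated molecules, unless something else is named. The starting figure is the bare one: the calculation gives the step a barrier of 10.6 kcal/mol above the separated molecules, in electronic energy at ωB97M-V/def2-TZVP//B3LYP-D3(BJ)/def2-SVP in the gas phase. The next kind of energy brings in the zero-point term, and the step then has a barrier of 9.5 kcal/mol above the separated molecules, in electronic energy with zero-point energy at ωB97M-V/def2-TZVP//B3LYP-D3(BJ)/def2-SVP in the gas phase. Enthalpy is the kind after that, and for it the saddle point stands at a barrier of 8.7 kcal/mol above the separated molecules, in enthalpy at ωB97M-V/def2-TZVP//B3LYP-D3(BJ)/def2-SVP in the gas phase. As a shift, at B3LYP-D3(BJ)/def2-SVP in the gas phase, enthalpy in place of electronic energy lowers the barrier, counted from the separated molecules, by 1.9 kcal/mol.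

The next quantity is the one that enters the rate constant in transition state theory: the thermodynamic potential at constant temperature and pressure of the transition state, minus that of the reactants in their standard state. For this step the free-energy count comes to a barrier of 21.9 kcal/mol above the separated molecules, in free energy (harmonic, 1 atm) at ωB97M-V/def2-TZVP//B3LYP-D3(BJ)/def2-SVP in the gas phase. Put as a shift, at B3LYP-D3(BJ)/def2-SVP in the gas phase, free energy (harmonic, 1 atm) in place of electronic energy raises the barrier, counted from the separated molecules, by 11.3 kcal/mol. The low modes are the next thing to treat: handled after Grimme, they give the step a barrier of 22.3 kcal/mol above the separated molecules, in free energy (low modes after Grimme, 1 atm) at ωB97M-V/def2-TZVP//B3LYP-D3(BJ)/def2-SVP in the gas phase. Then comes the standard state, and with the harmonic treatment the step has a barrier of 20.0 kcal/mol above the separated molecules, in free energy (harmonic, 1 M) at ωB97M-V/def2-TZVP//B3LYP-D3(BJ)/def2-SVP in the gas phase. At that same standard state, the low modes after Grimme give a barrier of 20.4 kcal/mol above the separated molecules, in free energy (low modes after Grimme, 1 M) at ωB97M-V/def2-TZVP//B3LYP-D3(BJ)/def2-SVP in the gas phase.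

Where does the step lead? The path ends at the product `C=C(CC#N)[S@](C)=O`. The step has a -25.6 kcal/mol reaction energy between the minima at the two ends of the path, in electronic energy at ωB97M-V/def2-TZVP//B3LYP-D3(BJ)/def2-SVP in the gas phase. The calculation also has a -18.7 kcal/mol reaction energy between the minima at the two ends of the path, in electronic energy at B3LYP-D3(BJ)/def2-SVP in the gas phase.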